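Start with what is drawn. The small partner is ethylene, `[CH2:9]=[CH2:6]`, two methylene ends, C9 and C6, with nothing else on them. The other partner is `[H]/N=C\[C:3](=N/[H])[NH:4]C`. Its carbon C3 carries an imine nitrogen of its own, sits next to a second imine carbon, and is bonded to the amino nitrogen N4. N4 in turn bears a methyl group and one hydrogen. The product is `[H]/N=C\[C:3](=N/[H])[CH2:9][CH2:6][NH:4]C`, in which the two carbons of ethylene stand between C3 and N4. To get there, C9-C3 forms, C6-N4 forms, and N4-C3 breaks. The alkene bond C6-C9 drops to a single bond. The reacting atoms C3, N4, C6 and C9 form a ring of four atoms at the transition state.

What would one expect from these structures alone? The forecaster reasoned that a four-centre exchange across a plain alkene should have poor orbital overlap, and it reasoned that ethylene would bring no help at either end. The barrier was therefore expected to be very high. The forecaster thought the two imine groups should temper that barrier somewhat. It reasoned that C3 would be short of electrons and could take up electron density from the C9 end of the alkene. So the forecaster expected the carbon-carbon bond to develop before the bond from C3 to N4 lengthened decisively. The forecaster pictured one transition state on a path that would run in two stages, with the nitrogen finishing its move afterward. The saddle point itself was guessed to be central.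

Now the calculation, followed from the reactant end. Two conventions are needed: energies are given in electronic energy at B3LYP-D3(BJ)/def2-SVP in the gas phase, unless something else is named, and a barrier is counted from the complex of the two partners; charges are IAO charges and bond orders are Wiberg bond orders in the IAO basis.

Near the start of the bond changes, the thing to look at is how close each methylene end stands to its future partner. There, 2% into the stretch of the path in which the bonds change, the electronic energy at B3LYP-D3(BJ)/def2-SVP in the gas phase stands at 25.1 kcal/mol above the complex of the two partners; C9-C3 is 2.79 Å long (bond order 0.00), C6-N4 is 2.27 Å long (0.08), N4-C3 is 1.40 Å long (1.07).

How high is the top? The path's summit corresponds to a barrier of 55.5 kcal/mol in electronic energy above the complex of the two partners at B3LYP-D3(BJ)/def2-SVP in the gas phase. A second energy evaluation on the same geometry gives a barrier of 58.8 kcal/mol in electronic energy above the complex of the two partners at ωB97M-V/def2-TZVP//B3LYP-D3(BJ)/def2-SVP in the gas phase. On the size of the climb, the blind forecast of 48.0 kcal/mol for the barrier in electronic energy above the complex of the two partners at B3LYP-D3(BJ)/def2-SVP in the gas phase came out 7.5 kcal/mol too low.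

Where on the path does that summit lie? The transition state comes at 33% of the stretch of the path in which the bonds change. The blind forecast that the transition state would be central does not hold: judged by how far the bond changes have come, the transition state is early.

Beyond the top, the bond worth watching is the old link between C3 and its nitrogen, next to the two new bonds. Here, 74% into the stretch of the path in which the bonds change, the electronic energy at B3LYP-D3(BJ)/def2-SVP in the gas phase stands at 40.2 kcal/mol above the complex of the two partners; C9-C3 is 1.73 Å long (bond order 0.82), C6-N4 is 1.48 Å long (0.96), N4-C3 is 1.77 Å long (0.47).

Which of the bonds moves when? For the two new bonds, along the path C6-N4 changes before C9-C3. For the two bonds at nitrogen, along the path N4-C3 lags behind C6-N4. Concerning the carbon-carbon bond and the breaking bond, the blind forecast that C9-C3 would change before N4-C3 along the path has the numbers leaning in its favour: they put C9-C3 ahead, though not by enough on every measure for a firm call. As to the overall form of the route, the forecast that the path would run in two stages does not hold: the path runs in one stage.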